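Which bonds have to be made, and which have to give way, in `O=[C:3]=[CH:7]Cl.CCC(C)=[C:8]=[O:4]>>CC/C(C)=[C:8]1/[C@H:7](Cl)[C:3](=O)[O:4]1`?

As drawn, from left to right, this step is a [2+2] cycloaddition of two ketenes to a 4-alkylidene beta-lactone (the diketene type).

Two bonds form. C7-C8 is a new carbon-carbon bond between the two ketenes, and C3-O4 is a new carbon-oxygen bond between them. No bond breaks as drawn. C7-C3 drops to a single bond, and C8-O4 drops to a single bond.

Which atoms of the two molecules on the left carry these changes? One molecule is chloroketene: C3 is its central carbon and C7 its end carbon. The other is ethylmethylketene: C8 is its central carbon and O4 its oxygen.

What sits at the reacting atoms? C7 carries the chlorine and a hydrogen. C8 is double-bonded to the carbon that carries the ethyl and methyl groups.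

And what is the one molecule on the right? It holds a single four-membered ring of three carbons and one oxygen. Within that ring, C3 is the carbonyl carbon, and O4 is the ring oxygen.

How is the product drawn in space? C7 is a stereocentre, drawn as one configuration. The double bond outside the ring at C8 is drawn as one isomer.

Throughout this class two molecules become one; geometries, harmonic frequencies and energies are all computed at B3LYP-D3(BJ)/def2-SVP in the gas phase; both reaction energies are differences between the separate, relaxed molecules of the two sides, product side less reactant side.

This step's reaction energy is -37.1 kcal/mol in electronic energy and -33.1 kcal/mol with zero-point energy: a correction of +4.0 kcal/mol.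

The correction is a change in zero-point energy, the energy that every vibration keeps even at absolute zero: where two molecules join, part of their translation and rotation turns into new vibrations, which add to the product side's zero-point energy.

Class aside, over 22,029 computed steps in which two molecules become one, none larger than 28 non-hydrogen atoms, +4.5 kcal/mol is the median correction, and from +3.4 kcal/mol to +5.6 kcal/mol lie four in five; for a step whose class is not counted, that gives: electronic reaction energy plus 4.5 kcal/mol, margin 1.1 kcal/mol. That count is mostly of cycloadditions, though, and a whole class of any kind can lie outside its margin.

In this one class 134 steps are counted: median correction +4.1 kcal/mol, four fifths of them between +3.8 kcal/mol and +4.7 kcal/mol; the step told here stands inside that range.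

The class's rule gives a further step's reaction energy with zero-point energy as its electronic reaction energy plus 4.1 kcal/mol, give or take 0.6 kcal/mol (how far that range reaches from its median); both margins are on the correction between the two kinds of energy, neither on the level's own error.

The coarser rule, worked on this step, gives -32.6 kcal/mol where the calculation has -33.1 kcal/mol: 0.5 kcal/mol apart, inside the coarser rule's margin of 1.1 kcal/mol.

By the class's rule the estimate is -37.1 kcal/mol plus 4.1 kcal/mol, or -33.0 kcal/mol: a gap of 0.1 kcal/mol to the computed -33.1 kcal/mol, inside that rule's margin of 0.6 kcal/mol; of the two the class's rule lands nearer.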